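Groups first, straight off the drawing of `C[C@@:3]1(c2ccoc2)[CH2:6][C:5](=O)[O:7]1>>C[C:3](c1ccoc1)=[O:7].O=[C:5]=[CH2:6]`: C3 carries a methyl group and a furan ring, the furan joined through its beta carbon. C3 has no hydrogen on it, and with four different neighbours it is a stereocentre as drawn. C6, next door, is a plain methylene with two hydrogens, and it links C3 to C5. C5 carries the carbonyl oxygen, which has no label of its own and stays on C5 on both sides of the arrow. O7 is the ring oxygen, bonded to C3 and to C5. None of the furan atoms carries a label either.

Now the molecules. The reactant `C[C@@:3]1(c2ccoc2)[CH2:6][C:5](=O)[O:7]1` holds a four-membered lactone ring, with a five-membered furan ring attached to it. Going round the lactone ring the atoms run C3, C6, C5, O7 and back to C3. On the right stand `CC(=O)c1ccoc1`, a methyl ketone on the furan ring, and `C=C=O`, the ketene.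

As drawn, from left to right, this step is a [2+2] cycloreversion of a beta-lactone to a ketene and a carbonyl compound.

Bookkeeping, atom by atom. The lactone ring comes apart across two opposite sides. C6-C3 breaks. O7-C5 breaks. No new connection between atoms appears anywhere in the step; the other two ring bonds stay and change their order. C6-C5 rises to a double bond, and C5 then has double bonds to both of its neighbours, C6 and the carbonyl oxygen. C3-O7 rises to a double bond, and that is the ketone carbonyl, with O7 as its oxygen.

Where everything ends up: C3 keeps its methyl group and its furan ring and holds O7, so the ketone contains all three. C3 is no longer a stereocentre there. C6 keeps its two hydrogens and becomes the methylene end of the ketene, and C5 is the central carbon of that ketene. No hydrogen moves anywhere. All three species are neutral, with no formal charges as drawn. One molecule goes in and two come out, with C3 and O7 in one of them and C5 and C6 in the other.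

How far a bond has come means the share that it has made of its change in Wiberg bond order between the path's two ends; energies are electronic, at B3LYP-D3(BJ)/def2-SVP, in the gas phase, counted from the minimum at the reactant end of the path. The step has a barrier of 45.7 kcal/mol and a reaction energy of +18.3 kcal/mol. At the saddle point C6-C3 measures 2.42 Å (bond order 0.30) and O7-C5 measures 1.57 Å (bond order 0.66). There the two breaking bonds have come 53% of their way on the mean; in its class, 143 steps computed alike, the median is 62% and eight of ten lie between 55% and 68%: this step lies under the lower end of that span. These steps split at their median reaction energy, +25.4 kcal/mol: the less uphill half has its saddle points at a median of 57%, the other half at 65%: in this class the bonds have come less far at the saddle points of the less uphill steps; this step is of the less uphill half. Beside two other classes computed alike, from the most downhill on, each with its median reaction energy and the median of how far the bonds have come at its saddle points: 145 steps of the kind a 1,3-dipolar cycloaddition of an azide to an alkyne: -66.6 kcal/mol, 22%; 614 steps of the kind a hetero-Diels-Alder reaction of a diene with a heterodienophile: -15.4 kcal/mol, 43%; this step's own class, 143 steps: +25.4 kcal/mol, 62%. Eight of ten or more of the steps of this step's class keep within 7 points of its median; allow for as much on a next step of the class; less far the less uphill that next step is.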